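`C[C:8](C)(c1cccc(F)c1)[C:7](=[O:9])[N-:4][Br:6]`

As the bromine departs from N4, how far has C8 travelled from C7 toward that same nitrogen? The step as drawn is `C[C:8](C)(c1cccc(F)c1)[C:7](=[O:9])[N-:4][Br:6]>>C[C:8](C)(c1cccc(F)c1)[N:4]=[C:7]=[O:9].[Br-:6]`. As drawn, from left to right, this step is a Hofmann rearrangement of an N-haloamide anion to an isocyanate and a halide ion. In the anion, C8 is a quaternary carbon: it carries two methyl groups, a phenyl ring with a fluorine meta to the point of attachment, and the carbonyl carbon C7, which is bonded to O9. N4 bears the formal negative charge and the bromine Br6. The drawing demands three changes of connection: C8-C7 breaks, N4-Br6 breaks, and the new bond C8-N4 forms, while C7-N4 rises to a double bond. Does the path pass through an intermediate on the way, or run straight from anion to isocyanate? In the calculation, the path runs in one stage.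

What does the single saddle point look like? The optimised structure has C8-N4 at 2.27 Å and C8-C7 at 1.88 Å and N4-Br6 at 2.49 Å at the transition state. Against these stand C8-C7 at 1.58 Å at the reactant end of the path and N4-Br6 at 1.96 Å, and the new bond ends with C8-N4 at 1.45 Å at the product end of the path. The bond orders are of Wiberg's kind, in the IAO basis and the charges are IAO charges, at B3LYP-D3(BJ)/ma-def2-SVP (with p functions on hydrogen). On the leaving side, N4-Br6 stands at 60% of its change in bond order at the transition state. For the migrating carbon, C8-C7 stands at 47% of its change in bond order, and C8-N4 stands at 19% of its change in bond order. As for the sequence, along the path C8-N4 lags behind N4-Br6, and along the path C8-C7 changes before C8-N4. Where does the saddle point lie between the two ends? On average the three forming and breaking bonds stand at 42% of their change in bond order at the transition state, and this is a central transition state.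

Which atom takes up the negative charge as the bromine leaves? The bromine carries -0.10 e on Br6 at the reactant end of the path and -0.64 e on Br6 at the transition state. For the nitrogen, the values are -0.58 e on N4 at the reactant end of the path and -0.38 e on N4 at the transition state. And the bond between C7 and N4, which must become double? The saddle point has a bond order of 1.81 for C7-N4.

How high is the climb to this structure? What follows is free energy (low modes after Grimme, 1 atm) at B3LYP-D3(BJ)/def2-TZVP on geometries from B3LYP-D3(BJ)/ma-def2-SVP (with p functions on hydrogen) in a conductor-like polarizable continuum model of water, with each barrier counted from the reactant at its lowest located minimum, wherever nothing else is named; the geometries were optimised in that medium too. The calculation gives an 11.1 kcal/mol barrier at B3LYP-D3(BJ)/def2-TZVP//B3LYP-D3(BJ)/ma-def2-SVP (with p functions on hydrogen) in a conductor-like polarizable continuum model of water, in free energy (low modes after Grimme, 1 atm), above the reactant at its lowest located minimum. Where does the step end? The computed profile closes with a reaction energy of -51.9 kcal/mol at B3LYP-D3(BJ)/def2-TZVP//B3LYP-D3(BJ)/ma-def2-SVP (with p functions on hydrogen) in a conductor-like polarizable continuum model of water, in free energy (low modes after Grimme, 1 atm), between the separate, relaxed molecules of the two sides. On the same geometries the more reliable ωB97M-V/def2-TZVP puts this step's barrier 7.7 kcal/mol higher than B3LYP-D3(BJ)/def2-TZVP does.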